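A: How high is the barrier when this iridium hydride reduces a ketone?

B: Begin with the drawing, which pairs an ethyl-bearing cyclohexanone with an iridium complex: `CC[C@@H]1CCCC[C:5]1=[O:6].[IrH+:3]<-1<-2<-3<-4<-5([N:4](S(=O)(c6ccc(C)cc6)=O)CC[NH2:1]1)<-[cH]1[cH]5[cH]2[cH]3[cH-]41>>CC[C@@H]1CCCC[C@H:5]1[OH:6].[Ir+:3]<-1<-2<-3<-45(<-[cH]6[cH-]1[cH]4[cH]3[cH]62)[N:4](CC[NH:1]5)S(=O)(c1ccc(cc1)C)=O`

A: What sits on the metal?

B: In the starting complex Ir3 bears cyclopentadienyl and a tosylated ethylenediamine. Ir3 also holds H3, the diamine holds the metal through N1 and N4, the sulfonyl group hangs on N4, and N1 carries H1. The whole is neutral, as the charges drawn on the metal and on its ring cancel.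

A: And what changes?

B: In kind, the step is a transfer of two hydrogens, one from iridium and one from nitrogen, to a carbonyl group. In the drawing C5-H3 and O6-H1 form while Ir3-H3 and N1-H1 break. The ketone becomes an ethylcyclohexanol, with C5 now a drawn stereocentre, and the ethyl-bearing ring carbon keeps its drawn configuration. The two molecules make up one complex at the start and at the end. This is one step of the cycle, from a complex treated as formed.

A: Which method was used?

B: The origin of the energies and structures is OrbMol v2 (a neural network potential).

A: Was there a forecast?

B: The forecaster had the structures, the type of step, the method and a remark on the start, but no number. The forecaster took the plain cyclopentadienyl ring to be less electron-rich than a permethylated analogue, and with the sulfonyl group on N4 drawing density from Ir3, it judged H3 a moderate hydride donor. The forecaster mistakenly held that the same sulfonyl group made N1-H1 a good acid (the group is on N4, and N1-H1 owes its modest acidity mainly to N1 binding Ir3), and it thought N1-H1 would hydrogen-bond to O6 at the start and bring C5 near H3. It pictured a concerted but uneven transfer, with H3 reaching C5 first and H1 staying mostly on N1 until O6 had gained charge. A dialkyl ketone was a weak electrophile and the ethyl group added crowding, yet the hydrogen bond seemed valuable enough to keep the climb modest. The step looked uphill, as it gave up a strong iridium-hydrogen bond and the carbonyl pi bond and left an electron-poor amido metal, while amido donation and the new carbon-hydrogen and oxygen-hydrogen bonds repaid most of that cost. The forecaster reasoned that an uphill step implied a fairly late saddle point for the hydride, with H3 still well stretched between the metal and carbon.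

A: What did the calculation add to the method?

B: OrbMol v2 imitates ωB97M-V/def2-TZVPD, and a small network trained at that level on like steps corrected its electronic energies.

A: What is the height, then?

B: Gas-phase electronic energy is meant, measured from the starting minimum. The step faces a barrier that comes to 21.6 kcal/mol. A single arrangement and conformer of the partners was followed, and a lower one is not ruled out. Counted from the start, the final form is 7.0 kcal/mol higher. That leaves 14.6 kcal/mol for the reverse step. Zero-point energy is not part of the electronic energies, while a hydrogen moves in this step.

A: How did the forecast fare on the energies?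

B: On the barrier the forecaster offered 11.0 kcal/mol, which is 10.6 kcal/mol too low. The guess of 6.0 kcal/mol for the end minus the start turned out 1.0 kcal/mol too low.

A: Where are the hydrogens at the top?

B: The hydride still bridges metal and carbon at the saddle point, nearer to carbon, while the proton is on the move. Ir3-H3 goes from 1.59 Å at the outset to 1.82 Å at the top. C5-H3 is 1.25 Å at the top and 1.10 Å at the finish. At the outset N1-H1 is 1.02 Å, at the top 1.23 Å. No length is given for O6-H1 at the transition state, where the method is less sure. At the finish O6-H1 measures 0.97 Å.

A: How do the angles read?

B: The angle Ir3-H3-C5 is 149° at the top, and at the top the angle N1-H1-O6 comes to 163°.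

A: What happens in the rest of the frame?

B: O6-C5 is 1.33 Å at the top, against 1.22 Å at the outset and 1.43 Å at the finish. Ir3-N1 runs from 2.14 Å at the outset to 2.08 Å at the top and to 1.92 Å at the finish, and Ir3-N4 moves from 2.12 Å at the outset to 2.09 Å at the top and to 2.03 Å at the finish.

A: How did the forecast fare on the geometry?

B: The forecast of 1.50 Å for C5-H3 in the transition state lay 0.25 Å too long. The guess for Ir3-H3 at the saddle, 1.75 Å, was 0.07 Å too short.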